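`C=C/[CH:2]=[CH:9]\[CH:8]=[CH:6]/[CH2:3]c1ncco1>>C=C[CH2:2]/[CH:9]=[CH:8]\[CH:6]=[CH:3]\c1ncco1`

`C=C/[CH:2]=[CH:9]\[CH:8]=[CH:6]/[CH2:3]C1CCC1>>C=C[CH2:2]/[CH:9]=[CH:8]\[CH:6]=[CH:3]\C1CCC1`

Each of the two reactions drawn here, read from left to right, is a [1,5]-sigmatropic hydrogen shift.

The single change between the two structures lies on C3: the oxazol-2-yl member carries an oxazol-2-yl group there, and the cyclobutyl member carries a cyclobutyl group. The oxazol-2-yl group is a five-membered ring of three carbons, one nitrogen and one oxygen, joined to C3 through the ring carbon between nitrogen and oxygen. The cyclobutyl group is a saturated four-membered ring of carbon atoms, joined to C3 through one ring carbon. The rest of each reactant is one open-chain conjugated triene. A vinyl group stands on C2. C9-C2 and C6-C8 are double bonds, C8-C9 is a single bond, and C6 is joined to the methylene carbon C3, which bears H3, a second hydrogen and the varied group. In both members the H3-C2 bond forms and the H3-C3 bond breaks. C3-C6 and C8-C9 each rise to a double bond, and C6-C8 and C9-C2 each drop to a single bond. The varied group therefore sits directly on an atom that loses a bond, and no bond of either ring forms or breaks. Each product has C2 as a methylene carbon between the vinyl group and a conjugated diene, and the ring stands at the diene's end on C3.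

The energies in both media rest on the geometries optimised in the gas phase; the barriers are given in electronic energy, all of them at B3LYP-D3(BJ)/def2-SVP; a barrier means, for both members, the height above the reactant at its lowest located minimum; which barrier is the lower is said only for gaps over 1.0 kcal/mol.

In the gas phase one finds a barrier of 35.3 kcal/mol for the oxazol-2-yl member and of 39.7 kcal/mol for the cyclobutyl member; the oxazol-2-yl member's is the lower by 4.4 kcal/mol.

In a conductor-like polarizable continuum model of acetonitrile the barrier is 36.0 kcal/mol for the oxazol-2-yl member and 40.6 kcal/mol for the cyclobutyl member; the gap is 4.6 kcal/mol, and the lower barrier is the oxazol-2-yl member's.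

The change from the gas phase to the conductor-like model of acetonitrile moves the oxazol-2-yl member's barrier by +0.7 kcal/mol and the cyclobutyl member's by +0.9 kcal/mol; the cyclobutyl member's barrier less the oxazol-2-yl member's makes a gap of +4.4 kcal/mol before the change and of +4.6 kcal/mol after, a move of 0.2 kcal/mol.

Taking the counted pairs of the class together, 243 pairs of 139 reactions, the same change of medium moves a barrier by 0.6 kcal/mol in the median and a pair's gap by 0.1 kcal/mol, sizes without sign; eight of ten gaps move by 0.4 kcal/mol or less; where the gap is called in the gas phase, in 113 pairs, the order holds in the conductor-like model of acetonitrile in 105, turns in none and is too close to call in 8; the class's count takes in this pair too.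

Where a further pair of the class comes in, the gap in the gas phase carries over to the conductor-like model of acetonitrile as it is, within 0.4 kcal/mol in eight cases of ten; a single barrier is another matter: its median move, 0.6 kcal/mol, is at least twice the gap's, 0.1 kcal/mol; these numbers are on the change of medium alone, not on how true the continuum model is.

Worked on this pair: a move of 0.2 kcal/mol, within the allowance of 0.4 kcal/mol; the order of the two holds, with the oxazol-2-yl member the lower in the gas phase as in the conductor-like model of acetonitrile.

How often such an estimate holds was counted on some computed cases of the class; for further cases it may hold less often.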